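Study note, reading the groups on the reacting atoms straight off the drawing: `O=[C:6](O)[OH:5].C/[N:8]=[CH:3]\C>>C[N:8]([C:6](=O)O)[C@H:3](C)[OH:5]`. The class of this step gathers steps that start from two molecules, drawn from a public data set and recomputed alike, in each of which, as here, a carbon-nitrogen bond forms, a carbon-oxygen bond forms, a carbon-oxygen bond breaks and a carbon-nitrogen double bond becomes a single bond. The class takes in which changing bonds share an atom and leaves out all else in a structure; in size the members go up to 10 non-hydrogen atoms.

One molecule is carbonic acid. Its carbon, C6, carries a carbonyl oxygen and two hydroxyl groups, and O5 is the oxygen of one of those hydroxyl groups, with its hydrogen on it. The other molecule is an imine with four non-hydrogen atoms. The imine nitrogen, N8, carries a methyl group, and the imine carbon, C3, carries a methyl group and a hydrogen. Both molecules are neutral as drawn, with no formal charge on any atom.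

Two bonds form: N8-C6 and C3-O5. C6-O5 breaks, so O5 leaves the carbon of the acid and ends up on C3, and the hydrogen on O5 goes with it. C3-N8 drops to a single bond. At the saddle point, the reacting atoms N8, C6, O5 and C3 form a ring of four atoms. In the product, N8 bears C6, whose carbonyl oxygen and remaining hydroxyl group make up a carboxylic acid group on the nitrogen. C3 now bears the hydroxyl group of O5 and is drawn as a stereocentre with a defined configuration.

Gas phase, electronic energies, barriers from the separated molecules; the geometries come from B3LYP-D3(BJ)/def2-SVP. At M06-2X/def2-TZVP this step's barrier is 45.2 kcal/mol, at ωB97M-V/def2-TZVP 42.7 kcal/mol: a move by -2.5 kcal/mol. That move has a median of -2.6 kcal/mol in its class (70 steps computed alike) and runs from -3.7 kcal/mol to -1.7 kcal/mol in eight of ten: this step lies inside that span. With the median of the class added, the barrier at M06-2X/def2-TZVP met the one at ωB97M-V/def2-TZVP within 1.1 kcal/mol in eight of ten or more of the counted steps; the same sum and allowance serve for a next step computed alike. Left as it stands, this step's 45.2 kcal/mol at M06-2X/def2-TZVP lies 2.5 kcal/mol from its barrier at ωB97M-V/def2-TZVP; the sum with the median, 42.6 kcal/mol, is 0.1 kcal/mol off, within the allowance. This step belongs to the 70 steps counted.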